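What does putting a methoxycarbonyl group in the place of a 3-(trifluoromethyl)phenyl group do to the barrier and to the transition state of this rearrangement? The 3-(trifluoromethyl)phenyl member is drawn as `FC(F)(F)c1cccc(C[S:2][O:9][CH2:8][C:7]#[CH:1])c1>>FC(F)(F)c1cccc(C[S@@:2]([CH:1]=[C:7]=[CH2:8])=[O:9])c1`, the methoxycarbonyl member as `COC(=O)C[S:2][O:9][CH2:8][C:7]#[CH:1]>>COC(=O)C[S@@:2]([CH:1]=[C:7]=[CH2:8])=[O:9]`. In both reactants S2 carries O9 and a methylene carbon, O9 carries C8, and C8 is joined through C7 to the terminal alkyne carbon C1. The varied group stands on that methylene carbon, one atom removed from S2, and it gains or loses no bond itself. The propargyl part is the same in both. C1-S2 forms and C8-O9 breaks, and the reacting atoms C1, S2, O9, C8 and C7 form a ring of five atoms at the transition state.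

The forecaster reasoned that sulfur would give up electron density on the way to the transition state. It expected any group that drains sulfur to raise the barrier. The ester group should pull strongly on S2 through the methylene carbon. The forecaster thought that distance and the ring would dilute the pull of the trifluoromethyl group. It therefore expected the 3-(trifluoromethyl)phenyl member to have the lower barrier, and it guessed a definite gap between the two.

Barriers are counted from the reactant at its lowest located minimum; unless something else is named they are given in electronic energy, in the gas phase, at ωB97M-V/def2-TZVP//B3LYP-D3(BJ)/def2-SVP. As to the order of the two members, the blind forecast that the 3-(trifluoromethyl)phenyl member would have the lower barrier does not hold: the barrier in electronic energy above the reactant at its lowest located minimum at ωB97M-V/def2-TZVP//B3LYP-D3(BJ)/def2-SVP in the gas phase for the methoxycarbonyl member, 21.8 kcal/mol, is lower than that for the 3-(trifluoromethyl)phenyl member, 24.2 kcal/mol. The blind forecast of 1.5 kcal/mol for the gap by which the 3-(trifluoromethyl)phenyl member would lie below the other, both barriers taken in electronic energy above the reactant at its lowest located minimum at ωB97M-V/def2-TZVP//B3LYP-D3(BJ)/def2-SVP in the gas phase, came out 3.9 kcal/mol too large. In the calculation, the barrier in electronic energy above the reactant at its lowest located minimum at ωB97M-V/def2-TZVP//B3LYP-D3(BJ)/def2-SVP in the gas phase of the methoxycarbonyl member lies 2.4 kcal/mol below that of the 3-(trifluoromethyl)phenyl member.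

Now the two transition states. Here by bond order is meant the Wiberg bond order in the IAO basis, at B3LYP-D3(BJ)/def2-SVP. The group was changed at the sulfur end of the ring. The bond to ask about next is C1-S2. C1-S2 has covered 44% of the way to its product bond order at the transition state of the 3-(trifluoromethyl)phenyl member, and C1-S2 has covered 49% of the way to its product bond order at the transition state of the methoxycarbonyl member. Then comes C8-O9, the bond that breaks. The share of its change in bond order that C8-O9 has made at the transition state of the methoxycarbonyl member, 55%, is larger than that at the transition state of the 3-(trifluoromethyl)phenyl member, 47%. Within the 3-(trifluoromethyl)phenyl member, at the transition state of the 3-(trifluoromethyl)phenyl member, C8-O9 and C1-S2 are about equally far along. For the transition state as a whole, the mean share of their change in bond order that the two forming and breaking bonds have made at the transition state of the 3-(trifluoromethyl)phenyl member, 45%, is smaller than that at the transition state of the methoxycarbonyl member, 52%, and the transition state is central in both members. On how evenly the bonds change, the synchronicity at the transition state of the 3-(trifluoromethyl)phenyl member, 0.96, and that at the transition state of the methoxycarbonyl member, 0.94, are about the same.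

The step ends at the allenyl sulfoxide, drawn for the first member as `C=C=C[S@@](=O)Cc1cccc(C(F)(F)F)c1`, and there the reaction energy in electronic energy between the separate, relaxed molecules of the two sides at ωB97M-V/def2-TZVP//B3LYP-D3(BJ)/def2-SVP in the gas phase for the 3-(trifluoromethyl)phenyl member, -4.9 kcal/mol, and that for the methoxycarbonyl member, -5.2 kcal/mol, are about the same. Finally, the barrier in electronic energy above the reactant at its lowest located minimum at B3LYP-D3(BJ)/def2-SVP in the gas phase for the methoxycarbonyl member, 20.7 kcal/mol, is lower than that for the 3-(trifluoromethyl)phenyl member, 22.0 kcal/mol.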